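`COC(=O)C[N+:7](=[CH2:9])[O-:6].FC(F)(F)[C:8]#[CH:4]>>COC(=O)C[N:7]1[CH2:9][CH:4]=[C:8](C(F)(F)F)[O:6]1`

`CC[N+:7](=[CH2:9])[O-:6].FC(F)(F)[C:8]#[CH:4]>>CC[N:7]1[CH2:9][CH:4]=[C:8](C(F)(F)F)[O:6]1`

Each of the two reactions drawn here, read from left to right, is a 1,3-dipolar cycloaddition of a nitrone to an alkyne.

In the (methoxycarbonyl)methyl member and the ethyl member alike, the alkyne partner is one and the same molecule: a triple bond joins C8 and C4, with a trifluoromethyl group on C8 and a hydrogen on C4. The nitrone core is also shared. Its methylene carbon, C9, is double-bonded to N7, which carries a formal positive charge and is singly bonded to O6, which carries a formal negative charge. In both reactions, C9-C4 forms and O6-C8 forms in the same step. C9-N7 drops to a single bond, and C4-C8 drops to a double bond. The one group that differs stands on N7: the (methoxycarbonyl)methyl member has a methylene carrying a methyl ester there, and the ethyl member has an ethyl group. N7 acquires no new bond, but it is directly bonded to C9 and O6, the two nitrone atoms that do. Each product is a neutral five-membered ring running through N7, C9, C4, C8 and O6, with O6 bonded back to N7. C4 and C8 share the ring's double bond, the trifluoromethyl group remains on C8, and the varied group remains on N7.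

Every barrier below is an electronic energy in the gas phase; a barrier means, for both members, the height above the separated molecules; no structure is optimised anew for either level: the geometries are those of B3LYP-D3(BJ)/def2-SVP; gaps of 1.0 kcal/mol or less are left uncalled.

The (methoxycarbonyl)methyl member's barrier stands at 7.3 kcal/mol and the ethyl member's at 9.2 kcal/mol at M06-2X/def2-TZVP; the gap is 1.9 kcal/mol, and the lower barrier is the (methoxycarbonyl)methyl member's.

At ωB97M-V/def2-TZVP, the (methoxycarbonyl)methyl member has a barrier of 6.7 kcal/mol and the ethyl member one of 8.6 kcal/mol; between the two lies a gap of 1.9 kcal/mol, the (methoxycarbonyl)methyl member being the lower.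

The (methoxycarbonyl)methyl member's barrier moves by -0.6 kcal/mol from M06-2X/def2-TZVP to ωB97M-V/def2-TZVP, the ethyl member's by -0.6 kcal/mol; the gap, the ethyl member's barrier less the (methoxycarbonyl)methyl member's, stays at +1.9 kcal/mol: no move, to the tenth.

Across 292 counted pairs of 296 reactions in this class, by size, the median move is 1.2 kcal/mol for a barrier and 0.2 kcal/mol for a gap, and eight gaps of ten move by 0.3 kcal/mol or less; 196 of the pairs have a gap that is called at M06-2X/def2-TZVP: at ωB97M-V/def2-TZVP the order is kept in 182 of these, turned round in none and too close to call in 14; this pair is among those counted.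

Should a further pair of this class come up, the gap at M06-2X/def2-TZVP stands for the gap at ωB97M-V/def2-TZVP, give or take 0.3 kcal/mol in eight cases of ten; against a gap's 0.2 kcal/mol, a barrier's own median move is 1.2 kcal/mol: twice as much or more; what is counted is how the change of level carries through a pair, not the error of either level.

Here the gap moves by 0.0 kcal/mol and so lies within the 0.3 kcal/mol that eight of ten keep; the order of the two holds, with the (methoxycarbonyl)methyl member the lower at M06-2X/def2-TZVP as at ωB97M-V/def2-TZVP.

How often such an estimate holds was counted on some computed cases of the class; for further cases it may hold less often.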